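Before any number is quoted, it pays to ask what the drawn structures already say. The diene `Cl[C:4]1=[CH:2][CH:9]=[CH:6]C1` is a ring of five carbon atoms. Its chlorine sits directly on C4, one end of the diene unit, while the other end, C6, carries only hydrogen; both ends are tied to the same ring methylene group. The partner `NC(=O)[CH:7]=[CH2:3]` has a primary amide group on C7 and an unsubstituted methylene end at C3.

The product `NC(=O)[C@@H:7]1[C@H:6]2C[C@:4](Cl)([CH:2]=[CH:9]2)[CH2:3]1` tells which atoms join. C4-C3 forms and C6-C7 forms. C2-C9 rises to a double bond, while C4-C2, C9-C6 and C3-C7 each drop to a single bond. At the saddle point the reacting atoms make a ring of six atoms, with the diene s-cis and the approach endo.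

How high is the barrier of this step? What has to be known before a number means anything? The convention of the count comes ahead of the number: the level is ωB97M-V/def2-TZVP//B3LYP-D3(BJ)/def2-SVP in the gas phase and the energies are given in electronic energy, unless something else is named; a barrier is counted from the separated molecules. Under that convention the calculation finds a barrier in electronic energy above the separated molecules at ωB97M-V/def2-TZVP//B3LYP-D3(BJ)/def2-SVP in the gas phase that comes to 13.2 kcal/mol.

From where else can the count begin? The same saddle point also has a barrier in electronic energy above the complex of the two partners at ωB97M-V/def2-TZVP//B3LYP-D3(BJ)/def2-SVP in the gas phase that comes to 18.1 kcal/mol.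

How far apart do the two zeros lie at the level of the geometry itself? There, counted from the complex of the two partners the barrier in electronic energy at B3LYP-D3(BJ)/def2-SVP in the gas phase is 6.5 kcal/mol higher than counted from the separated molecules. Keep basis-set superposition in mind: with a double-zeta basis, partners that sit close use each other's basis functions, so the complex and the saddle point both come out a few kcal/mol too low relative to the separated molecules.

What does the choice of level do when nothing in the geometries is touched? The answer needs all levels side by side: with the saddle point and the minima on both sides kept as optimised at B3LYP-D3(BJ)/def2-SVP, the barrier in electronic energy above the separated molecules in the gas phase comes to 7.9 kcal/mol at B3LYP-D3(BJ)/def2-SVP, 10.4 kcal/mol at M06-2X/6-311+G(d,p), 8.6 kcal/mol at PBE0-D3(BJ)/def2-TZVP, 15.9 kcal/mol at ωB97X-D/def2-TZVP and 13.2 kcal/mol at ωB97M-V/def2-TZVP.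

How large is each shift against the geometry's own level? For one functional, in electronic energy in the gas phase, the change from B3LYP-D3(BJ)/def2-SVP to M06-2X/6-311+G(d,p)//B3LYP-D3(BJ)/def2-SVP raises the barrier, counted from the separated molecules, by 2.5 kcal/mol. For the next, in electronic energy in the gas phase, the change from B3LYP-D3(BJ)/def2-SVP to PBE0-D3(BJ)/def2-TZVP//B3LYP-D3(BJ)/def2-SVP moves the barrier, counted from the separated molecules, by 0.8 kcal/mol, which counts as about the same. And for a third, in electronic energy in the gas phase, the change from B3LYP-D3(BJ)/def2-SVP to ωB97X-D/def2-TZVP//B3LYP-D3(BJ)/def2-SVP raises the barrier, counted from the separated molecules, by 8.0 kcal/mol.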